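`COC(=O)C[N+:9]([B-:6](F)(F)[CH2:3][CH:4]=[CH2:2])=[CH2:8]>>COC(=O)C[N:9]([B:6](F)F)[CH2:8][CH2:2][CH:4]=[CH2:3]`

`C[N+:9]([B-:6](F)(F)[CH2:3][CH:4]=[CH2:2])=[CH2:8]>>C[N:9]([B:6](F)F)[CH2:8][CH2:2][CH:4]=[CH2:3]`

One class holds both reactions shown: taken from left to right as drawn, either one is a transfer of the allyl group from boron to the imine carbon within the adduct of an allylborane with an imine, over a ring of six, giving an aminoborane.

One swap separates the two structures: the group on N9 is (methoxycarbonyl)methyl in the (methoxycarbonyl)methyl member and methyl in the methyl member. Left-hand side, both members: the adduct. N9 carries a formal plus charge and a double bond to C8. B6 carries a formal minus charge and the allyl chain, attached through C3, with C4 in the middle and a double bond between C4 and C2. Right-hand side, both members: a neutral aminoborane, with both formal charges gone.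

Bonds, once for both members: C2-C8 forms and C3-B6 breaks. C4-C3 rises to a double bond, C2-C4 drops to a single bond, and N9-C8 drops to a single bond. C8 now carries the chain through C2, and C3 is the methylene end of a terminal double bond.

Where the changed group sits: directly on N9 on both sides, so on an atom whose bond to C8 changes, and one bond from both C8 and B6. In the (methoxycarbonyl)methyl member a methylene carbon is bonded to N9 and carries the ester group. In the methyl member a methyl carbon is bonded to N9.

The same structures, those optimised in the gas phase, are used in both media; either member's reaction energy is a difference between the reactant and the product, each at its lowest located minimum: right-hand side less left-hand side; what is compared throughout is the electronic reaction energy at B3LYP-D3(BJ)/def2-SVP; lower means more negative or less positive, and a lower member is named only where the two differ by more than 1.0 kcal/mol.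

The reaction energies in the gas phase are -26.1 kcal/mol (the (methoxycarbonyl)methyl member) and -24.7 kcal/mol (the methyl member); the (methoxycarbonyl)methyl member's reaction energy is the lower of the two, by 1.4 kcal/mol.

For the reaction energy in a conductor-like polarizable continuum model of toluene the calculation returns -24.5 kcal/mol for the (methoxycarbonyl)methyl member and -21.4 kcal/mol for the methyl member: a difference of 3.1 kcal/mol, and the (methoxycarbonyl)methyl member lies lower.

The difference, the methyl member's reaction energy less the (methoxycarbonyl)methyl member's, is itself a reaction energy: that of a formal exchange, the methyl member's reaction run forwards and the (methoxycarbonyl)methyl member's run backwards.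

On going from the gas phase to the conductor-like model of toluene the reaction energy of the (methoxycarbonyl)methyl member shifts by +1.6 kcal/mol, the one of the methyl member by +3.3 kcal/mol; with its sign, the difference is +1.4 kcal/mol before and +3.1 kcal/mol after the change, 1.7 kcal/mol apart.

For 182 counted pairs from 134 reactions of the class, 0.3 kcal/mol is the median size of a difference's change, 3.0 kcal/mol that of a reaction energy's shift; in eight pairs out of ten the change is 0.6 kcal/mol or less; a lower member is named in the gas phase in 102 pairs; in the conductor-like model of toluene that member stays lower in 95, gives way in none, and the call is too close in 7; this pair was itself counted for the class.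

Given a further pair from this class, the difference in the gas phase serves as the estimate in the conductor-like model of toluene, to within 0.6 kcal/mol eight times out of ten; the lower member stays the lower in 95 of 102 pairs that can be ranked; single reaction energies are shifted at least twice as much, 3.0 kcal/mol against 0.3 kcal/mol in the median; the 0.6 kcal/mol reflects how the differences scatter, not how accurate the continuum model is.

Carried over unchanged, this pair's difference would be off by 1.7 kcal/mol, outside the 0.6 kcal/mol allowed; and the (methoxycarbonyl)methyl member keeps the lower reaction energy from the gas phase to the conductor-like model of toluene.

How often such an estimate holds was counted on some computed cases of the class; for further cases it may hold less often.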